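`COC(OC)/[C:2](C)=[S+:6]/[O-:8].CC(=O)[C:5]#[CH:4]`

Five atoms make up the ring in which the bonds change: C2, S6 and O8 of one molecule, and C4 and C5 of the other. The molecule that supplies three of these atoms is the sulfine `COC(OC)/C(C)=[S+]/[O-]`, with labels `COC(OC)/[C:2](C)=[S+:6]/[O-:8]`. In it, C2 is double-bonded to S6, and S6 carries O8; as drawn, S6 bears a positive formal charge and O8 a negative one. C2 has no hydrogen. Its two substituents are a methyl group and a dimethoxymethyl group, which is a carbon with one hydrogen and two methoxy groups, and the dimethoxymethyl group is drawn trans to O8. The other molecule is the terminal alkyne `C#CC(C)=O`, with labels `CC(=O)[C:5]#[CH:4]`. Its triple bond joins C4, which carries the alkyne hydrogen, to C5, which carries an acetyl group.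

Two bonds form in this step. C2-C4 forms between the carbon of the sulfine and the hydrogen-bearing end of the alkyne, and O8-C5 forms between the oxygen end of the sulfine and the acetyl-bearing end of the alkyne. In the same step, C2-S6 drops to a single bond, and the triple bond C4-C5 becomes a double bond. The product `COC(OC)[C@@]1(C)C=C(C(C)=O)OS1`, with labels `COC(OC)[C@:2]1(C)[S:6][O:8][C:5](C(C)=O)=[CH:4]1`, is a five-membered ring of three carbon atoms, one sulfur and one oxygen, and it carries no formal charges. In this ring, C2 is a saturated stereocentre that keeps the methyl and dimethoxymethyl groups. C5 holds the acetyl group and the ring oxygen, and C4 keeps its hydrogen.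

A card of this reaction's class is counted over 43 reactions that we have computed ourselves, each with a path that joins its two ends; each is, as drawn, a 1,3-dipolar cycloaddition of a sulfine (a thiocarbonyl oxide) to an alkyne; all of them are computed here along the path that bonds the substituted carbon of the alkyne to the oxygen end of the dipole, and vary in the group trans to the oxygen on the thiocarbonyl S-oxide's methyl-bearing carbon and in the group on the triple bond. The level is ωB97M-V/def2-TZVP//B3LYP-D3(BJ)/def2-SVP in the gas phase, the energies are electronic, and a barrier counts from the separated molecules. From 18.5 kcal/mol to 23.8 kcal/mol run the middle eight tenths of the card's barriers; the median of all is 21.2 kcal/mol. How far such an estimate carries, the members show: left out in turn and given the median of the others, they are missed by 1.7 kcal/mol on the mean; for 60% of them the estimate lies within two kcal/mol. The card's estimate for this reaction, made without it, comes to 21.3 kcal/mol. Calculated, the barrier is 18.0 kcal/mol. Against the card's middle eight tenths this barrier lies under the span's lower end. The estimate came out 3.3 kcal/mol too high, a miss larger than the card's mean error of 1.7 kcal/mol. At the saddle point, C2-C4 measures 2.06 Å to 2.26 Å in eight of ten of the card's reactions, 2.13 Å by the card's estimate and 2.06 Å in the calculation; O8-C5 measures 2.08 Å to 2.44 Å in eight of ten of the card's reactions, 2.28 Å by the card's estimate and 2.39 Å in the calculation. As judged by how far its bonds have changed, the saddle point is early.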